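The bonds to be made and broken can be read from the labelled reaction `CC[C:9]#[N+:2][O-:8].O=C1C=C(Cl)C(=O)[CH:5]=[CH:3]1>>CC[C:9]1=[N:2][O:8][C@@H:5]2C(=O)C(Cl)=CC(=O)[C@H:3]12`. The step drawn here, read from left to right, is a 1,3-dipolar cycloaddition of a nitrile oxide to an alkene. Two bonds have to be made, C9-C3 and O8-C5, and the drawing shows no bond that breaks outright. The nitrile oxide is propionitrile oxide, `CC[C:9]#[N+:2][O-:8]`: an ethyl group stands on C9, a triple bond joins C9 to N2, and a single bond joins N2 to O8, with a formal positive charge on N2 and a formal negative charge on O8. The alkene partner, `O=C1[CH:3]=[CH:5]C(=O)C(Cl)=C1`, is a chloro-para-benzoquinone: a six-membered ring with two carbonyl groups opposite each other and two carbon-carbon double bonds between them. Chlorine stands on one of these double bonds. The other, C3-C5, is the one that reacts, and each of its carbons bears a hydrogen. C5 is bonded to the carbonyl carbon next to the chlorine-bearing carbon, while C3 is bonded to the other carbonyl carbon. The two ends of the alkene are therefore different, and the drawn product pairs C9 with C3 and O8 with C5. C9-N2 drops to a double bond, C3-C5 drops to a single bond, and N2 and O8 lose their formal charges. New in the product is a five-membered ring of C9, N2, O8, C5 and C3, which shares C3-C5 with the six-membered ring. C3 and C5 are now drawn as stereocentres, each still bearing its hydrogen, and the chlorinated double bond and both carbonyl groups stand unchanged. On geometries from B3LYP-D3(BJ)/def2-SVP throughout: electronic energies in the gas phase, with barriers from the complex of the two partners. Counted from the separated molecules this step's barrier at B3LYP-D3(BJ)/def2-SVP is 1.9 kcal/mol: the two first bind to a complex 11.6 kcal/mol below them, and it is from that complex that the climb to the saddle point starts; so the barriers here count from it. Keep basis-set superposition in mind: with a double-zeta basis, partners that sit close use each other's basis functions, so the complex and the saddle point both come out a few kcal/mol too low relative to the separated molecules. +0.6 kcal/mol: by so much this step's barrier moves from B3LYP-D3(BJ)/def2-SVP, 13.5 kcal/mol, to B3LYP-D3(BJ)/def2-TZVP, 14.1 kcal/mol. That move has a median of +0.7 kcal/mol in its class (1,474 steps computed alike) and runs from +0.1 kcal/mol to +1.2 kcal/mol in eight of ten: this step lies inside that span. The barrier at B3LYP-D3(BJ)/def2-SVP with the class's median added came within 0.6 kcal/mol of the barrier at B3LYP-D3(BJ)/def2-TZVP in eight of ten or more of these steps: allow for as much on a next step of the class. This step's own sum, 14.2 kcal/mol, misses its barrier at B3LYP-D3(BJ)/def2-TZVP by 0.1 kcal/mol: within the allowance; taken as it is, the barrier at B3LYP-D3(BJ)/def2-SVP misses that at B3LYP-D3(BJ)/def2-TZVP by 0.6 kcal/mol; this step is one of the 1,474 steps counted.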